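`Cl[c:4]1o[cH:7][cH:8][cH:2]1.N#Cc1cccc([CH:6]=[O:5])c1`

Question: how far does the barrier of the step between a chlorofuran and an aromatic aldehyde differ from level to level on one set of structures?

The structures come first. In the furan, C4 carries the chlorine and is bonded to the ring oxygen. C7, the other carbon next to that oxygen, carries a hydrogen, and C2 and C8 lie between the two. The aldehyde carbon C6 carries a hydrogen and an aryl ring that also bears a cyano group, and O5 is its double-bonded oxygen. The reaction as drawn is `Cl[c:4]1o[cH:7][cH:8][cH:2]1.N#Cc1cccc([CH:6]=[O:5])c1>>N#Cc1cccc([C@@H:6]2[C@@:4]3(Cl)O[C@H:7]([CH:8]=[CH:2]3)[O:5]2)c1`.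

The step drawn here, read from left to right, is a hetero-Diels-Alder reaction of a diene with a heterodienophile.

Two bonds form: C4-C6 joins the chlorine-bearing carbon to the aldehyde carbon, and C7-O5 joins the aldehyde oxygen to the carbon that carries hydrogen next to the ring oxygen. C6-O5 drops to a single bond, C4-C2 and C8-C7 drop to single bonds, and C2-C8 rises to a double bond. The transition state is endo, with the reacting atoms in a ring of six atoms. The saddle point and the minima on both sides were optimised at B3LYP-D3(BJ)/def2-SVP in the gas phase, and every other level here is a single point on those structures.

What does each other level do to the barrier, and how high is the barrier at each? Energies are given in electronic energy at B3LYP-D3(BJ)/def2-SVP in the gas phase and a barrier is counted from the separated molecules, unless something else is named.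

The shifts come first, beginning with the other level of the same name: going from B3LYP-D3(BJ)/def2-SVP to B3LYP/6-31G(d)//B3LYP-D3(BJ)/def2-SVP, in electronic energy in the gas phase, raises the barrier, counted from the separated molecules, by 8.1 kcal/mol. The next two levels use one functional with two basis sets. With the first of these basis sets, going from B3LYP-D3(BJ)/def2-SVP to M06-2X/6-311+G(d,p)//B3LYP-D3(BJ)/def2-SVP, in electronic energy in the gas phase, moves the barrier, counted from the separated molecules, by 0.4 kcal/mol: the two values count as about the same. With the second, going from B3LYP-D3(BJ)/def2-SVP to M06-2X/def2-TZVP//B3LYP-D3(BJ)/def2-SVP, in electronic energy in the gas phase, raises the barrier, counted from the separated molecules, by 2.7 kcal/mol. The last level brings a third functional on the basis set of the geometry's own level: going from B3LYP-D3(BJ)/def2-SVP to ωB97X-D/def2-SVP//B3LYP-D3(BJ)/def2-SVP, in electronic energy in the gas phase, raises the barrier, counted from the separated molecules, by 1.5 kcal/mol.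

Now the barriers themselves, in the same order. The starting point is the computed value of a 20.8 kcal/mol barrier in electronic energy above the separated molecules at B3LYP-D3(BJ)/def2-SVP in the gas phase. The first single point comes to a 28.9 kcal/mol barrier in electronic energy above the separated molecules at B3LYP/6-31G(d)//B3LYP-D3(BJ)/def2-SVP in the gas phase. The second yields a 21.2 kcal/mol barrier in electronic energy above the separated molecules at M06-2X/6-311+G(d,p)//B3LYP-D3(BJ)/def2-SVP in the gas phase. The third has a 23.5 kcal/mol barrier in electronic energy above the separated molecules at M06-2X/def2-TZVP//B3LYP-D3(BJ)/def2-SVP in the gas phase. The fourth ends with a 22.3 kcal/mol barrier in electronic energy above the separated molecules at ωB97X-D/def2-SVP//B3LYP-D3(BJ)/def2-SVP in the gas phase.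

The two sides of the step remain, in the same order of levels. The geometry's own level has a reaction energy that comes to 4.9 kcal/mol in electronic energy between the separate, relaxed molecules of the two sides at B3LYP-D3(BJ)/def2-SVP in the gas phase. The first single point brings a reaction energy that comes to 12.1 kcal/mol in electronic energy between the separate, relaxed molecules of the two sides at B3LYP/6-31G(d)//B3LYP-D3(BJ)/def2-SVP in the gas phase. The second brings a reaction energy that comes to -0.1 kcal/mol in electronic energy between the separate, relaxed molecules of the two sides at M06-2X/6-311+G(d,p)//B3LYP-D3(BJ)/def2-SVP in the gas phase. The third has a reaction energy that comes to 2.3 kcal/mol in electronic energy between the separate, relaxed molecules of the two sides at M06-2X/def2-TZVP//B3LYP-D3(BJ)/def2-SVP in the gas phase. The fourth closes the series with a reaction energy that comes to 0.8 kcal/mol in electronic energy between the separate, relaxed molecules of the two sides at ωB97X-D/def2-SVP//B3LYP-D3(BJ)/def2-SVP in the gas phase.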